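Student: Here is the step, `c1(ccc(cc1)Br)[C@@H]1[C@@H]2/C([C@@](CCC2)([C@H](c2ccc(Br)cc2)[N:5]1CCC[CH2:7][Br:2])C)=N\OC>>C1(/[C@@]2([C@@H]([N+:5]3([C@@H]([C@H]1CCC2)c1ccc(Br)cc1)[CH2:7]CCC3)c1ccc(cc1)Br)C)=N\OC.[Br-:2]`; what has to change, and what is the barrier?

Tutor: Begin with the drawing, and look at what surrounds the reacting atoms. N5 carries three carbon substituents. Two of them are ring carbons, and each of these bears a bromophenyl group. One of those ring carbons is bonded to a quaternary carbon with a methyl group, and the other to a ring carbon with one hydrogen. The third substituent on N5 is a straight chain of four carbons. C7 is its terminal carbon, a methylene end that carries Br2.

Now compare the two sides. N5-C7 forms and C7-Br2 breaks. In the product N5 has four carbon substituents and a positive formal charge, and Br2 stands alone as bromide. The product carries a new five-membered ring. In kind, the step is a ring closure in which an amine displaces bromide from its own chain.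

Two questions are open. How long are the two changing bonds at the transition state, and how high does the barrier lie?

Take the lengths. The reactant has C7-Br2 of length 1.95 Å at the reactant end. The saddle point shows lengths of 2.01 Å for N5-C7 and 2.53 Å for C7-Br2 at the transition state. The product has N5-C7 of length 1.53 Å at the end of the path.

What about the bonding at the saddle point? To describe it, Wiberg bond orders stem from GFN2-xTB. The transition state carries a bond order of 0.35 for N5-C7 at the saddle and a bond order of 0.52 for C7-Br2.

Now the energy. Values are gas-phase electronic energy, measured from the minimum at the start of the path, except where stated. The energies and coordinates come from the neural network potential OrbMol v2. The computation gives a 26.7 kcal/mol barrier. The path was traced from a single initial conformer.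

And where does the step finish? For the whole step there is a reaction energy that comes to -7.6 kcal/mol between the path's two minima, where the products stay together as an ion pair. The potential imitates ωB97M-V in def2-TZVPD.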